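`C[C:3]#[C:8]C.CCC[S:9][OH:5]`

Both reactions start from the same alkyne, `CC#CC`, and both bring to it the same reacting unit: a sulfur atom S9 that carries oxygen O5 with its hydrogen H5. Drawn for the propyl member, the step is `C[C:3]#[C:8]C.CCC[S:9][OH:5]>>CCC[S@:9](/[C:8](C)=[CH:3]/C)=[O:5]`. In the same step C3-H5 forms, C8-S9 forms and O5-H5 breaks: H5 passes from oxygen to carbon, sulfur binds the second alkyne carbon, and O5 stays on S9 in the product.

One thing differs, the group on S9: propyl in `CCC[S:9][OH:5]`, pentafluorophenyl in `[OH:5][S:9]c1c(F)c(F)c(F)c(F)c1F`. The group is attached to S9 itself, an atom that gains a bond in this step. What does the exchange do to the barrier? Which of the three bonds differs between the two transition states, and in which direction?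

The setting, unless another is named: electronic energy, ωB97M-V/def2-TZVP//B3LYP-D3(BJ)/def2-SVP, the gas phase, with a barrier measured from the separated molecules. On exchanging the one group for the other, from the pentafluorophenyl member to the propyl member the barrier in electronic energy above the separated molecules at ωB97M-V/def2-TZVP//B3LYP-D3(BJ)/def2-SVP in the gas phase goes down by 2.2 kcal/mol, from 19.2 kcal/mol to 17.0 kcal/mol.

The bond at the varied atom comes up for inspection at once. How long is C8-S9 at each saddle point? C8-S9 at the transition state of the pentafluorophenyl member, 2.45 Å, is longer than that bond at the transition state of the propyl member, 2.39 Å. Distance is one measure and bond order another. By bond order is meant the Wiberg bond order in the IAO basis, at B3LYP-D3(BJ)/def2-SVP. On that scale, the share of its change in bond order that C8-S9 has made at the transition state of the pentafluorophenyl member, 37%, is smaller than that at the transition state of the propyl member, 43%.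

Two bonds to H5 remain. O5-H5 is the one that breaks, at the oxygen attached to S9. In the optimised structures, O5-H5 at the transition state of the pentafluorophenyl member, 1.24 Å, is longer than that bond at the transition state of the propyl member, 1.19 Å. By bond order, the share of its change in bond order that O5-H5 has made at the transition state of the pentafluorophenyl member, 47%, is larger than that at the transition state of the propyl member, 41%.

At the carbon end of the hydrogen's path stands C3-H5, the bond that forms on the alkyne carbon. Here C3-H5 at the transition state of the propyl member, 1.42 Å, is longer than that bond at the transition state of the pentafluorophenyl member, 1.36 Å. As for bond order, the share of its change in bond order that C3-H5 has made at the transition state of the pentafluorophenyl member, 45%, and that at the transition state of the propyl member, 40%, are about the same.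

How do the two bonds to H5 stand against each other inside each member? At the transition state of the pentafluorophenyl member, O5-H5 and C3-H5 are about equally far along, and O5-H5 and C3-H5 are about equally far along at the transition state of the propyl member. And where does the saddle point lie along the whole path? In the calculation, the transition state is central in both members.

Where does the step end? Both products hold C8-S9 and C3-H5 on a carbon-carbon double bond, with O5 on S9. The reaction energy in electronic energy between the separate, relaxed molecules of the two sides at ωB97M-V/def2-TZVP//B3LYP-D3(BJ)/def2-SVP in the gas phase for the propyl member, -28.0 kcal/mol, is lower than that for the pentafluorophenyl member, -23.7 kcal/mol.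

Does the barrier go along with the C8-S9 distance at the transition state here?

In this pair the lower barrier in electronic energy above the separated molecules at ωB97M-V/def2-TZVP//B3LYP-D3(BJ)/def2-SVP in the gas phase goes with the shorter C8-S9 distance at the transition state.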